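How hard is it for this bicyclic ester to shed its furan ring, and what does the transition state look like?

On seeing `COC(=O)[C:4]1=[C:8](c2cccc(F)c2)[C@H:5]2O[C@@H:3]1[CH:6]=[CH:2]2>>COC(=O)[C:4]#[C:8]c1cccc(F)c1.o1[cH:5][cH:2][cH:6][cH:3]1`, the forecaster thought of a bicyclic molecule that would simply come apart into two pieces. As drawn, from left to right, this step is a retro-Diels-Alder loss of an alkyne from a 7-oxanorbornadiene to a furan.

Let us go slowly and read the drawing atom by atom, as anyone can with a pencil. C4 carries the ester group and C8 carries the fluorophenyl ring, and these two carbons share a double bond. C3 and C5 are the bridgeheads, and the oxygen links them. C2 and C6 share the other double bond of the bicycle. Two bonds break as drawn, C3-C4 and C5-C8. Once they are gone, the oxygen, C5, C2, C6 and C3 form the furan ring. C4 and C8 leave in the second product, joined by the triple bond of the alkyne, which still carries the ester group and the fluorophenyl ring.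

Now follow the forecaster's reasoning from those structures. The forecaster reasoned that relief of the bicyclic skeleton and the gain of the furan ring would give a strong driving force. It expected the cost of the triple bond to be paid partly by conjugation with the ester group and the fluorophenyl ring. The forecaster concluded that the transition state would be central. Next came the two breaking bonds. The forecaster reasoned that the ester group could stabilise partial radical or negative character at C4. The fluorophenyl ring on C8 was thought to conjugate less directly. The forecaster expected C3-C4 to be the more advanced bond and the longer of the two at the transition state. As for the height of the climb, the forecaster reasoned that a bridged system with a furan ring as its payoff would still need a thermal push. The forecaster judged that this push would be accessible.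

Now we can turn to the calculation, and the height comes with one convention attached: the level is ωB97M-V/def2-TZVP//B3LYP-D3(BJ)/def2-SVP in the gas phase and the energies are given in electronic energy, unless something else is named; a barrier is counted from the reactant at its lowest located minimum. For the climb from the bicyclic molecule to the two products, the calculation gives a 41.5 kcal/mol barrier in electronic energy above the reactant at its lowest located minimum at ωB97M-V/def2-TZVP//B3LYP-D3(BJ)/def2-SVP in the gas phase. The blind forecast of 28.0 kcal/mol for the barrier in electronic energy above the reactant at its lowest located minimum at ωB97M-V/def2-TZVP//B3LYP-D3(BJ)/def2-SVP in the gas phase was 13.5 kcal/mol too low.

What does the route look like? The path has a single stage. Its saddle point carries a single imaginary frequency of 410i cm-1.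

Take the lengths one bond at a time, starting on the side of the fluorophenyl ring. Along the computed path, this side has C5-C8 at 1.57 Å at the reactant end of the path and C5-C8 at 2.32 Å at the transition state. The forecast of 2.15 Å for C5-C8 was 0.17 Å too short.

Now cross to the side of the ester group, where the optimised structures have C3-C4 at 1.55 Å at the reactant end of the path and C3-C4 at 2.10 Å at the transition state. The forecast of 2.25 Å for C3-C4 was 0.15 Å too long, which counts as a hit.

Lengths give only part of the view, and your second question also asks how far each bond has changed. Here is the measure we need: by bond order is meant the Wiberg bond order in the IAO basis, by charge the IAO charge, at B3LYP-D3(BJ)/def2-SVP. The two breaking bonds appear as C5-C8 with a bond order of 0.31 at the transition state and C3-C4 with a bond order of 0.38. Within the emerging furan ring, the calculation has C5-C2 with a bond order of 1.35, C6-C3 with a bond order of 1.31 and C2-C6 with a bond order of 1.52. The emerging alkyne appears as C4-C8 with a bond order of 2.23.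

Look next at the motion across the saddle point: of the stretching of the two breaking bonds in the imaginary mode, C3-C4 makes up 60%. For each breaking bond taken alone, C5-C8 stands at 67% of its change in bond order at the transition state, and C3-C4 stands at 60% of its change in bond order. The forecast that C3-C4 would be the more advanced bond and the longer of the two does not hold: C5-C8 is ahead on both counts. The two breaking bonds have made 63% of their change in bond order on average. The blind forecast that the transition state would be central does not hold: this is a late transition state.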